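Where along its path does the saddle point of the step `CCC[C:5](=[O:4])/[CH:8]=[C:3](/C)[O:6][CH:7]=O>>CCC/[C:5]([O:4][CH:7]=O)=[CH:8]/[C:3](C)=[O:6]` lie, and does this step go with its class?

The bond to be made is O4-C7, and the bond to be broken is O6-C7. These two bonds share one atom, C7, the carbon that changes its oxygen partner. As drawn, from left to right, this step is a 1,5-shift of an acyl group between the two oxygens of an enol ester of a 1,3-dicarbonyl compound.

The reactant, `CCC[C:5](=[O:4])/[CH:8]=[C:3](/C)[O:6][CH:7]=O`, is an open chain with a ketone carbonyl at one end of the reacting unit and an enol ester at the other. C5 carries a propyl group and is doubly bonded to O4. C5 is joined by a single bond to C8, which bears one hydrogen and is doubly bonded to C3. C3 carries a methyl group and is singly bonded to O6. O6 in turn carries C7, the carbon of a formyl group. C7 bears one hydrogen and a doubly bonded oxygen without a label, and these two stay on C7 on both sides of the arrow.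

The product, `CCC/[C:5](=[CH:8]/[C:3](C)=[O:6])[O:4][CH:7]=O`, holds the same atoms in a new arrangement. O4-C7 forms and O6-C7 breaks, so the formyl group now sits on O4. Four further bonds change in the drawn structures. C5-C8 rises to a double bond, and C3-O6 rises to a double bond. O4-C5 drops to a single bond, and C8-C3 drops to a single bond.

The chain O4, C5, C8, C3, O6 holds five atoms, and C7 stands on one end of it in the reactant and on the other end in the product. Each side of the arrow has one ketone carbonyl, one carbon-carbon double bond and one formyl group. The two ends of the chain carry different groups. In the reactant the ketone carbon bears the propyl group and the enol carbon bears the methyl group. In the product the ketone carbon, C3, bears the methyl group and the enol carbon, C5, bears the propyl group. C8 keeps its hydrogen and stands between these two carbons throughout.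

At B3LYP-D3(BJ)/def2-SVP in the gas phase: electronic energies, counted from the minimum at the reactant end of the path; a bond's progress is the share made of its change in Wiberg bond order between the path's two ends. 10.4 kcal/mol up to the saddle point, +0.8 kcal/mol from end to end of the path. The saddle point in numbers: O4-C7 1.66 Å (bond order 0.55) and O6-C7 1.67 Å (bond order 0.54). 51%: so far, on the mean, the two forming and breaking bonds have come at the saddle point; over 73 steps of the class, computed alike, the median is 50%, and the middle eight tenths run from 49% to 51%: this step lies at the upper edge of that span, within a point of its end. These steps split at their median reaction energy, +0.3 kcal/mol: the half with the lower reaction energies has its saddle points at a median of 50%, the other half at 51%: within a point of each other: in this class the two halves do not part; this step is of the half with the higher reaction energies. Its class beside two others computed alike, in the order of their median reaction energies; each gives that median and the median of how far the bonds have come at the saddle points: a 1,3-dipolar cycloaddition of a nitrone to an alkyne, 223 steps: -43.3 kcal/mol, 31%; a hetero-Diels-Alder reaction of a diene with a heterodienophile, 614 steps: -15.4 kcal/mol, 43%; this step's class, 73 steps: +0.3 kcal/mol, 50%. A next step of this step's class has one point to allow for around the class's median: eight of ten or more of its steps keep within that.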